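The molecule `FC(F)(F)c1ccc([C@H:8]2[N:9]=[C:3](C(F)(F)F)[CH2:7]2)cc1` carries its two substituents on separate ring atoms. The ring has four atoms. C3 bears a trifluoromethyl group and is joined by a double bond to N9. C8 bears a hydrogen and a phenyl ring with a trifluoromethyl group in its para position. C7, a methylene carbon, links C3 and C8, and N9 closes the other side of the ring.

The step under discussion is `FC(F)(F)c1ccc([C@H:8]2[N:9]=[C:3](C(F)(F)F)[CH2:7]2)cc1>>FC(F)(F)c1ccc(/[CH:8]=[N:9]\[C:3](C(F)(F)F)=[CH2:7])cc1`.

The step drawn here, read from left to right, is a four-electron ring opening of a 1-azetine.

As drawn, one bond breaks: C7-C8, the ring bond between the methylene carbon and the carbon bearing the phenyl ring. In the same step, C3-N9 drops to a single bond, while N9-C8 and C7-C3 each rise to a double bond. The product is therefore an open chain, with the trifluoromethyl group still on C3. Several questions remain open from the drawings alone. How far does the ring bond stretch at the saddle point? How far have the neighbouring bonds moved by then? Does either end of the breaking bond take up charge? How high is the barrier, and where does the step end?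

The bond orders are of Wiberg's kind, in the IAO basis and the charges are IAO charges, at B3LYP-D3(BJ)/def2-SVP. The ring bond starts with C7-C8 at 1.57 Å at the reactant end of the path, set against C7-C8 at 2.15 Å at the transition state. In terms of electron sharing, the calculation has a bond order of 0.53 for C7-C8, and C7-C8 stands at 47% of its change in bond order. Along the chain of atoms from C7 through C3 and N9 to C8, the same structure has a bond order of 1.30 for C7-C3, a bond order of 1.29 for N9-C8 and a bond order of 1.58 for C3-N9. The saddle point is central, and the path runs in one stage.

Now the charges. At one end of the breaking bond stand -0.29 e on C7 at the reactant end of the path and -0.33 e on C7 at the transition state. At the other end stand 0.02 e on C8 at the reactant end of the path and 0.07 e on C8 at the transition state.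

That leaves the energies. The level is ωB97M-V/def2-TZVP//B3LYP-D3(BJ)/def2-SVP in the gas phase and the energies are given in electronic energy, unless something else is named; a barrier is counted from the minimum at the reactant end of the path. The step costs a barrier of 39.1 kcal/mol in electronic energy above the minimum at the reactant end of the path at ωB97M-V/def2-TZVP//B3LYP-D3(BJ)/def2-SVP in the gas phase. It ends with a -2.9 kcal/mol reaction energy in electronic energy between the minima at the two ends of the path at ωB97M-V/def2-TZVP//B3LYP-D3(BJ)/def2-SVP in the gas phase.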